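The forecaster saw the drawn structures and the bonds that change, and it saw no number from the calculation. It had no length, no energy and no bond order to work with. The step, with its reacting atoms labelled, is `CC[N@H+:6]([C@@H](C)[C@@H]1CCN(c2nc3c(cc2F)c(=O)c(C(=O)O)cn3C2CC2)C1)[C@:11](Oc1ccccc1)(OC(C)(C)C)[O-:2].[nH:5]1cccc[c:1]1=[O:4]>>c1(C(O)=O)c(c2cc(F)c(nc2n(C2CC2)c1)N1CC[C@@H]([C@@H]([N:6]([C@:11](OC(C)(C)C)([OH:2])Oc2ccccc2)CC)C)C1)=O.c1ccc[c:1]([OH:4])[n:5]1`. As drawn, the step is a proton relay through 2-pyridone that turns a zwitterionic tetrahedral adduct into the neutral form.

Any chemist can read the drawing. In the substrate, N6 carries H6 and a formal plus charge, O2 carries a formal minus charge, and both N6 and O2 sit on C11. In the pyridone, H5 sits on N5, and O4 is the carbonyl oxygen on C1. In the products, the former H5 sits on O2 and the former H6 sits on O4, so the substrate side is neutral and C1 bears a hydroxyl group. Two bonds form, O2-H5 and H6-O4, and two break, N6-H6 and N5-H5.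

The forecaster pictured the pyridone as a shuttle bridging the two charged sites. It reasoned that the charge separation was very costly, and it expected neutralising that separation to be strongly downhill. The forecaster assumed that the partners were preorganised, so that little heavy-atom motion should be needed. The forecaster concluded that the barrier should be an easy one to climb. For the lengths, the forecaster reasoned that O2 was strongly basic. That basicity should place H5 close to the midpoint between N5 and O2. The forecaster judged that H5 should lie slightly nearer to N5 than to O2.

Now the calculation takes over. OrbMol v2 (a neural network potential) yielded structures and energies. Barriers start from the minimum on the reactant side, in gas-phase free energy (low modes after Grimme, 298 K, 1 atm), where nothing else is named; at the reactant end the molecules lie together as a single complex.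

Energy comes first. The calculation finds a reaction energy of 2.4 kcal/mol, between the path's two minima, with the products together as one complex. At this level the step is uphill between those minima, so the guess of a strongly downhill neutralisation did not hold. For the climb, the step has a barrier of 4.8 kcal/mol. The blind guess of 3.0 kcal/mol for the barrier turned out 1.8 kcal/mol too low. The path was followed from a single starting conformer.

Next comes the geometry, one hydrogen at a time. The reactant has N6-H6 measuring 1.04 Å at the path's start and an N5-H5 distance of 1.04 Å at the path's start. For H6, the transition state shows N6-H6 of length 1.21 Å in the transition state and an H6-O4 distance of 1.31 Å in the transition state. The Wiberg bond orders were taken from GFN2-xTB. The two bonds to H6 carry a bond order of 0.52 for N6-H6 in the transition state and a bond order of 0.35 for H6-O4. The two carbon-oxygen bonds next to the moving hydrogens carry a bond order of 1.07 for C11-O2 and a bond order of 1.29 for O4-C1. The products show H6-O4 measuring 1.00 Å at the product end of the path and an O2-H5 distance of 0.99 Å at the end of the path.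

Back at the transition state, H5 remains to be placed. On the O2 side, the computed structure shows a bond order of 0.69 for O2-H5 in the transition state and an O2-H5 distance of 1.04 Å at the saddle point. The guess of 1.30 Å for O2-H5 lay 0.26 Å too long. On the N5 side, the same structure has a bond order of 0.16 for N5-H5 and an N5-H5 distance of 1.58 Å in the transition state. The guess of 1.22 Å for N5-H5 was 0.36 Å too short. The potential was trained to match ωB97M-V with def2-TZVPD. The energy of the saddle point was lowered by three tenths of a kcal/mol, to match DFT on like steps.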